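In the carbodiimide `C[N:4]=[C:6]=Nc1cccc(Cl)c1`, the central carbon C6 stands between N4, which carries a methyl group, and an unlabelled nitrogen, which carries a meta-chlorophenyl ring. In formic acid, `[O:3]=[CH:1][OH:9]`, C1 bears one hydrogen, the carbonyl oxygen O3 and the hydroxyl oxygen O9, and O9 bears H9. The product side is the single molecule `C[NH:4]/[C:6](=N/c1cccc(Cl)c1)[O:3][CH:1]=[O:9]`. The step drawn here, read from left to right, is an addition of a carboxylic acid to a carbodiimide over a ring of six, giving the O-acylisourea. On the product side, N4-H9 and C6-O3 are new bonds, and O9-H9 is gone. H9 passes from O9 to N4, which then carries the methyl group, the former H9 and C6. O3, the carbonyl oxygen of the acid, now bridges C6 and C1. N4-C6 drops to a single bond, and O3-C1 drops to a single bond as well. C1-O9 rises to a double bond. O9 is the carbonyl oxygen of the formyl group that O3 carries in the product, and it bears no hydrogen there. C6 has three neighbours in the product: N4, O3 and the unlabelled nitrogen, to which it is double-bonded and which bears the meta-chlorophenyl ring. A reaction energy is the difference between the separate, relaxed molecules of the two sides; all energies are electronic energies in the gas phase; both levels are run on one set of geometries, from B3LYP-D3(BJ)/def2-SVP. From M06-2X/def2-TZVP to ωB97M-V/def2-TZVP this step's reaction energy goes from -17.5 kcal/mol to -18.4 kcal/mol: the reaction energy shifts by -0.9 kcal/mol. In this class, with 71 steps counted, the median shift is -1.1 kcal/mol, with eight of ten between -1.4 kcal/mol and -0.8 kcal/mol; this step is not among those counted; it lies inside that span. As to a further step of the class, take 1.1 kcal/mol off the value at M06-2X/def2-TZVP, and the result estimates that step's reaction energy at ωB97M-V/def2-TZVP, usually to within 0.3 kcal/mol (how far that span reaches from its median); the margin tells how well the one level can stand in for the other in this class, not how accurate either is. This step by the rule: -17.5 kcal/mol less 1.1 kcal/mol comes to -18.6 kcal/mol; the value computed at ωB97M-V/def2-TZVP is -18.4 kcal/mol; the difference, 0.2 kcal/mol, is inside the margin; without the median shift the two values lie 0.9 kcal/mol apart.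

How often such an estimate holds was counted on some computed cases of the class; for further cases it may hold less often.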